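`O=[S@:7]1[CH2:8][C:4](c2ccoc2)=[CH:3][CH2:1][O:6]1`

Look at the ring before anything else. Six atoms make it up as drawn: S7, C8, C4, C3, C1 and O6. S7 carries an exocyclic oxygen and is joined to the ring oxygen O6. C8 is a methylene next to S7, and C1 is a methylene on O6. C4 bears a furyl group and is double-bonded to C3.

Here is the step as drawn: `O=[S@:7]1[CH2:8][C:4](c2ccoc2)=[CH:3][CH2:1][O:6]1>>O=[S:7]=[O:6].c1cc([C:4](=[CH2:8])[CH:3]=[CH2:1])co1`.

The step drawn here, read from left to right, is a retro-hetero-Diels-Alder loss of sulfur dioxide from a sultine to a diene.

Which bonds change? C8-S7 breaks and C1-O6 breaks. C4-C3 drops to a single bond, while C8-C4 and C3-C1 rise to double bonds, and O6-S7 gains double-bond character.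

What would you expect from the structures alone? The forecaster reasoned that this ring should be weak at the carbon-oxygen bond. It reasoned that the furyl group should conjugate with the forming diene and lower the barrier somewhat. For the whole step, the forecaster reasoned that two sigma bonds are traded for one new pi bond in the diene and one between sulfur and oxygen. It expected the step to be uphill in electronic energy because the lost bonds should be strong. Conjugation in the furyl diene should pull that value down a little.

So how high is the barrier? Unless something else is named, an energy here is an electronic energy at ωB97M-V/def2-TZVP on geometries from B3LYP-D3(BJ)/def2-SVP in the gas phase, and a barrier is counted from the reactant at its lowest located minimum. For this saddle point the calculation gives a 23.8 kcal/mol barrier in electronic energy above the reactant at its lowest located minimum at ωB97M-V/def2-TZVP//B3LYP-D3(BJ)/def2-SVP in the gas phase. The blind forecast of 27.0 kcal/mol for the barrier in electronic energy above the reactant at its lowest located minimum at ωB97M-V/def2-TZVP//B3LYP-D3(BJ)/def2-SVP in the gas phase was 3.2 kcal/mol too high.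

From where is that counted? The reactant end of the path is a starting point of its own, and there you find a 23.8 kcal/mol barrier in electronic energy above the minimum at the reactant end of the path at ωB97M-V/def2-TZVP//B3LYP-D3(BJ)/def2-SVP in the gas phase.

Now keep the geometries and vary the method. The barrier in electronic energy above the reactant at its lowest located minimum in the gas phase, always with the saddle point and the minima on both sides as optimised at B3LYP-D3(BJ)/def2-SVP, comes to 20.3 kcal/mol at B3LYP-D3(BJ)/def2-SVP, 15.1 kcal/mol at B3LYP-D3(BJ)/def2-TZVP, 26.7 kcal/mol at M06-2X/6-311+G(d,p), 21.0 kcal/mol at PBE0-D3(BJ)/def2-TZVP and 23.8 kcal/mol at ωB97M-V/def2-TZVP. Take the geometry's own level as your reference and compare. With the functional kept, going from B3LYP-D3(BJ)/def2-SVP to B3LYP-D3(BJ)/def2-TZVP//B3LYP-D3(BJ)/def2-SVP, in electronic energy in the gas phase, lowers the barrier, counted from the reactant at its lowest located minimum, by 5.2 kcal/mol. With a new functional and basis set, going from B3LYP-D3(BJ)/def2-SVP to M06-2X/6-311+G(d,p)//B3LYP-D3(BJ)/def2-SVP, in electronic energy in the gas phase, raises the barrier, counted from the reactant at its lowest located minimum, by 6.4 kcal/mol. For one more alternative, going from B3LYP-D3(BJ)/def2-SVP to PBE0-D3(BJ)/def2-TZVP//B3LYP-D3(BJ)/def2-SVP, in electronic energy in the gas phase, moves the barrier, counted from the reactant at its lowest located minimum, by 0.7 kcal/mol, which counts as about the same.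

And what does a continuum solvent do to the count? With the first solvent, going from the gas phase to a conductor-like polarizable continuum model of acetonitrile at B3LYP-D3(BJ)/def2-SVP, in electronic energy, moves the barrier, counted from the reactant at its lowest located minimum, by 0.3 kcal/mol, which counts as about the same, and going from the gas phase to the SMD (solvation model based on density) continuum model of acetonitrile at B3LYP-D3(BJ)/def2-SVP, in electronic energy, moves the barrier, counted from the reactant at its lowest located minimum, by 0.3 kcal/mol, which counts as about the same. With the second solvent, going from the gas phase to a conductor-like polarizable continuum model of toluene at B3LYP-D3(BJ)/def2-SVP, in electronic energy, moves the barrier, counted from the reactant at its lowest located minimum, by 0.1 kcal/mol, which counts as about the same, and going from the gas phase to the SMD (solvation model based on density) continuum model of toluene at B3LYP-D3(BJ)/def2-SVP, in electronic energy, moves the barrier, counted from the reactant at its lowest located minimum, by 0.4 kcal/mol, which counts as about the same.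

Where does the step lead? The smaller basis set offers a reaction energy in electronic energy between the minima at the two ends of the path at B3LYP-D3(BJ)/def2-SVP in the gas phase that comes to 9.9 kcal/mol. The reference method offers a reaction energy in electronic energy between the minima at the two ends of the path at ωB97M-V/def2-TZVP//B3LYP-D3(BJ)/def2-SVP in the gas phase that comes to 8.7 kcal/mol. The separated fragments show a reaction energy in electronic energy between the separate, relaxed molecules of the two sides at ωB97M-V/def2-TZVP//B3LYP-D3(BJ)/def2-SVP in the gas phase that comes to 10.6 kcal/mol. The blind forecast of 6.0 kcal/mol for the reaction energy in electronic energy between the separate, relaxed molecules of the two sides at ωB97M-V/def2-TZVP//B3LYP-D3(BJ)/def2-SVP in the gas phase was 4.6 kcal/mol too low.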